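I start from the drawing: `Brc1ccc([C:4]2=[CH:8][C@H:9]([B:7]3OCCO3)[CH:6]=[CH:5]2)cc1>>Brc1ccc([C:4]2=[CH:5][C@@H:6]([B:7]3OCCO3)[CH:9]=[CH:8]2)cc1`

The central ring has five carbons. C9 is its one saturated carbon, and it carries a hydrogen and the boron B7. The boron group is a ring of its own, with two oxygens and two carbons. C8 and C6 flank C9. C6 carries a hydrogen and is double-bonded to C5. C8 is double-bonded to C4, and C4 bears the bromophenyl group. On the right of the arrow, B7 sits on C6. So B7-C6 forms and B7-C9 breaks. C9-C8 rises to a double bond, and C5-C4 rises to a double bond. C6-C5 drops to a single bond, and C4-C8 drops to a single bond.

The step drawn here, read from left to right, is a [1,5]-sigmatropic shift of a boryl group around a cyclopentadiene ring. The two sides of this step are mirror images of one molecule, which a drawing without stereo marks does not show: the step is degenerate.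

How high should the barrier be, judged from the structures alone? The forecaster reasoned that boron should migrate readily. It reasoned that the empty p orbital on boron could accept electron density from the diene in a bridged transition state. The ring oxygens should donate into that orbital, which should raise the barrier. The bromophenyl group on C4 should matter only a little, since it would sit on an internal diene carbon on both sides. The forecaster concluded that the shift should remain an easy one. The forecaster argued that the two minima should be mirror images of one constitution. It reasoned that their electronic energies should be identical apart from trivial conformational differences. The forecaster concluded that the step should be thermoneutral.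

I fix the convention now. Unless the sentence names something else, read every energy as electronic energy at ωB97M-V/def2-TZVP on geometries from B3LYP-D3(BJ)/def2-SVP in the gas phase and every barrier as measured from the reactant at its lowest located minimum.

The calculation gives the shift a 13.4 kcal/mol barrier at ωB97M-V/def2-TZVP//B3LYP-D3(BJ)/def2-SVP in the gas phase, in electronic energy, above the reactant at its lowest located minimum. The blind forecast of 16.0 kcal/mol for the barrier in electronic energy above the reactant at its lowest located minimum at ωB97M-V/def2-TZVP//B3LYP-D3(BJ)/def2-SVP in the gas phase turned out 2.6 kcal/mol too high.

That is one number for this saddle point, and I go through the kinds of energy in turn. Zero-point energy is the next kind, and I write down a 12.6 kcal/mol barrier at ωB97M-V/def2-TZVP//B3LYP-D3(BJ)/def2-SVP in the gas phase, in electronic energy with zero-point energy, above the reactant at its lowest located minimum. Enthalpy brings a 12.2 kcal/mol barrier at ωB97M-V/def2-TZVP//B3LYP-D3(BJ)/def2-SVP in the gas phase, in enthalpy, above the reactant at its lowest located minimum. Free energy brings a 14.4 kcal/mol barrier at ωB97M-V/def2-TZVP//B3LYP-D3(BJ)/def2-SVP in the gas phase, in free energy (harmonic, 1 atm), above the reactant at its lowest located minimum. Treating the low modes after Grimme, I get a 13.5 kcal/mol barrier at ωB97M-V/def2-TZVP//B3LYP-D3(BJ)/def2-SVP in the gas phase, in free energy (low modes after Grimme, 1 atm), above the reactant at its lowest located minimum.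

One choice remains. The standard state of a dissolved species is the reference concentration at which its free energy is quoted. Changing that reference, I have a 14.4 kcal/mol barrier at ωB97M-V/def2-TZVP//B3LYP-D3(BJ)/def2-SVP in the gas phase, in free energy (harmonic, 1 M), above the reactant at its lowest located minimum. The low-mode version is a 13.5 kcal/mol barrier at ωB97M-V/def2-TZVP//B3LYP-D3(BJ)/def2-SVP in the gas phase, in free energy (low modes after Grimme, 1 M), above the reactant at its lowest located minimum.

Where does the count start? Every barrier up to here starts at the reactant's lowest minimum. The minimum at the reactant end of the path is a starting point of its own, and from it I get a 13.3 kcal/mol barrier at ωB97M-V/def2-TZVP//B3LYP-D3(BJ)/def2-SVP in the gas phase, in electronic energy, above the minimum at the reactant end of the path.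

Now I go to where the step leads.

The step has a -0.2 kcal/mol reaction energy at ωB97M-V/def2-TZVP//B3LYP-D3(BJ)/def2-SVP in the gas phase, in electronic energy, between the minima at the two ends of the path. It also has a -0.2 kcal/mol reaction energy at ωB97M-V/def2-TZVP//B3LYP-D3(BJ)/def2-SVP in the gas phase, in electronic energy, between the reactant and the product, each at its lowest located minimum. I note a -0.1 kcal/mol reaction energy at B3LYP-D3(BJ)/def2-SVP in the gas phase, in electronic energy, between the minima at the two ends of the path. The blind forecast of 0.0 kcal/mol for the reaction energy in electronic energy between the reactant and the product, each at its lowest located minimum at ωB97M-V/def2-TZVP//B3LYP-D3(BJ)/def2-SVP in the gas phase turned out 0.2 kcal/mol too high, which counts as a hit.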